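`C[c:7]1[n:9][n:6][cH:10][n:8][n:3]1.C[CH:2]=[CH2:1]>>C[C@:7]12[N:9]=[N:6][C@H:10]([N:8]=[N:3]1)[CH2:1][C@@H:2]2C`

`C[c:7]1[n:9][n:6][cH:10][n:8][n:3]1.O=C(C(F)(F)F)[CH:2]=[CH2:1]>>C[C@@:7]12[N:9]=[N:6][C@@H:10]([N:8]=[N:3]1)[CH2:1][C@H:2]2C(=O)C(F)(F)F`

Each of the two reactions drawn here, read from left to right, is a Diels-Alder reaction of an azine with an alkene or allene.

The methyl member and the trifluoroacetyl member share one azine, `C[c:7]1[n:9][n:6][cH:10][n:8][n:3]1`, a tetrazine: a six-membered ring of four nitrogen atoms and two carbon atoms. Going round the ring from the carbon that carries a methyl group, the atoms run C7, N9, N6, C10, N8, N3, and C10 carries a hydrogen. Each member brings in an alkene with a methylene end, C1, and a second alkene carbon, C2, that carries one hydrogen and the varied group. Two bonds form in each reaction: C7-C2 and C10-C1. No bond breaks as drawn. C2-C1 drops to a single bond. N3-N8 rises to a double bond, and N9-N6 rises to a double bond. The ring bonds C7-N3, C7-N9, N8-C10 and N6-C10 each drop to a single bond.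

The one change is the group on C2. In the methyl member it is a methyl group, and the alkene is propene, `[CH2:1]=[CH:2]C`. In the trifluoroacetyl member it is a trifluoroacetyl group, and the alkene is a ketone, `[CH2:1]=[CH:2]C(=O)C(F)(F)F`, whose carbonyl carbon is attached to C2 and carries a trifluoromethyl group. In both members the group sits directly on C2, a carbon that takes a new bond. The products are bridged bicyclic compounds, `C[C@H:2]1[CH2:1][C@H:10]2[N:8]=[N:3][C@:7]1(C)[N:9]=[N:6]2` from the methyl member and `C[C@:7]12[N:9]=[N:6][C@H:10]([CH2:1][C@H:2]1C(=O)C(F)(F)F)[N:8]=[N:3]2` from the trifluoroacetyl member. In each, C7 and C10 are the bridgeheads, linked by three bridges of two atoms each: N9-N6, N3-N8 and C2-C1.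

Every barrier below is an electronic energy in the gas phase; for either member a barrier is the height above the separated molecules; a gap is called only where it is larger than 1.0 kcal/mol; one set of geometries, from B3LYP-D3(BJ)/def2-SVP, serves both levels.

The methyl member's barrier stands at 12.8 kcal/mol and the trifluoroacetyl member's at 14.5 kcal/mol at M06-2X/def2-TZVP: the two lie 1.7 kcal/mol apart, and the methyl member has the lower barrier.

The methyl member comes to a barrier of 13.7 kcal/mol at ωB97M-V/def2-TZVP, the trifluoroacetyl member to one of 15.3 kcal/mol, a gap of 1.6 kcal/mol with the methyl member as the lower.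

The barriers move by +0.9 kcal/mol for the methyl member and by +0.8 kcal/mol for the trifluoroacetyl member between M06-2X/def2-TZVP and ωB97M-V/def2-TZVP; the gap between the two, counted as the trifluoroacetyl member's barrier less the methyl member's, changes from +1.7 kcal/mol to +1.6 kcal/mol, by 0.1 kcal/mol.

Taking the counted pairs of the class together, 319 pairs of 277 reactions, the median size of a barrier's move is 0.4 kcal/mol, that of a gap's move 0.2 kcal/mol; 0.5 kcal/mol or less is the move of eight gaps in ten; of the 208 pairs whose gap is called at M06-2X/def2-TZVP, the order at ωB97M-V/def2-TZVP is the same in 192, the reverse in none and too close to call in 16; the class's count takes in this pair too.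

As for a further pair of this class, take the gap at M06-2X/def2-TZVP as the estimate of the gap at ωB97M-V/def2-TZVP, usually to within 0.5 kcal/mol; the barriers themselves move at least twice as far: 0.4 kcal/mol in the median against 0.2 kcal/mol; these numbers leave aside how near either level comes to the truth.

Worked on this pair: a move of 0.1 kcal/mol, within the allowance of 0.5 kcal/mol; and the order stands: the lower barrier is the methyl member's at M06-2X/def2-TZVP and at ωB97M-V/def2-TZVP.

How often such an estimate holds was counted on some computed cases of the class; for further cases it may hold less often.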